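The reactant `C[CH:9](C[CH:7]=[O:3])[C:2](=O)[NH2:6]` carries two functional groups on one short chain. C9 bears a methyl group, the primary amide carbon C2 and a methylene group, and that methylene group is the only atom between C9 and the aldehyde carbon C7. The amide nitrogen N6 holds H6, and the aldehyde oxygen is O3. The products are the methyl-substituted cyclopropanol `C[CH:9]1C[CH:7]1[OH:3]` and `O=[C:2]=[NH:6]`. Setting the two sides next to each other, C9-C7 forms and closes the three-membered ring, O3-H6 forms, C9-C2 breaks and N6-H6 breaks. The drawn structures also show that C7-O3 drops to a single bond and that C2-N6 rises to a double bond.

What would one expect from these structures alone? The forecaster reasoned that the proton transfer from nitrogen to oxygen should be easy once the aldehyde oxygen has become alkoxide-like. It reasoned that this would require C9 to have begun its attack on C7, and that this attack would in turn require a loosened C9-C2. The forecaster therefore expected the carbon framework to be the costly part, with C9-C2 strongly stretched at the saddle point and further along than N6-H6. It expected H6 to remain close to nitrogen there. For the barrier, the forecaster argued that C9 would have to take on carbanion-like character and bend toward C7 while the amide reaches round to O3. It expected a high value for a step that changes four bonds and makes a small ring.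

The saddle point and the energies are the RGD1 data set's: electronic energies at B3LYP-D3/TZVP in the gas phase, each side as the set optimised it, each molecule on its own. The set assigned the saddle point to this reaction with a trained classifier and reports no path followed from it at a DFT level. Bond orders (Wiberg, IAO basis) and IAO charges are ours, at B3LYP-D3(BJ)/def2-SVP on the set's geometries.

At the saddle point the reacting atoms H6, N6, C2, C9, C7 and O3 form a ring of six atoms, and the optimised structure has lengths of 1.87 Å for C9-C7 and 1.17 Å for O3-H6 and 2.18 Å for C9-C2 and 1.31 Å for N6-H6 at the transition state. For the breaking carbon-carbon bond, the forecast of 2.30 Å for C9-C2 came out 0.12 Å too long, which counts as a hit. The forecast of 1.10 Å for N6-H6 came out 0.21 Å too short.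

How far has each bond come in bond order? The analysis says that at the transition state, C9-C7, O3-H6 and N6-H6 are about equally far along. For the remaining bond, C9-C2 has made 63% of its change in bond order at the transition state. On the comparison of the two breaking bonds, the blind forecast that C9-C2 would be further along than N6-H6 at the transition state stays open: the calculation does not settle it. By the same measure, this is a central transition state.

Now the energies. The calculation finds a barrier above the reactant that comes to 69.1 kcal/mol. Regarding this height, the blind forecast of 80.0 kcal/mol for the barrier came out 10.9 kcal/mol too high. The two sides differ by a 38.4 kcal/mol reaction energy. For the back reaction this leaves a reverse barrier of 30.7 kcal/mol above the separate products.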